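Let me look at what is drawn. In `O=[C:8]=[CH:4]F`, C4 carries a fluorine and a hydrogen and is double-bonded to C8, and C8 holds the terminal oxygen by a second double bond. In `N#Cc1cccc([CH:5]=[O:7])c1`, C5 is the aldehyde carbon. It carries a hydrogen and a benzene ring with a cyano group in the meta position, and it is double-bonded to O7. Now the product, `N#Cc1cccc([C@@H:5]2[C@@H:4](F)[C:8](=O)[O:7]2)c1`. I trace the ring: C5, C4, C8 and O7 close a four-membered ring. So C4-C5 is a new bond and C8-O7 is a new bond. C4-C8 drops to a single bond, and C5-O7 drops to a single bond. The fluorine stays on C4, the benzene ring stays on C5, and C8 keeps its terminal oxygen.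

I commit to one set of structures. The saddle point and the minima on both sides were optimised at B3LYP-D3(BJ)/def2-SVP in the gas phase. Every other level here is a single point on those geometries. I have three questions. How high is the barrier at the level of the geometry? What does each other level give? Which way does each shift go, and by how much?

Unless something else is named, an energy here is an electronic energy at B3LYP-D3(BJ)/def2-SVP in the gas phase, and a barrier is counted from the separated molecules. I begin with the geometry's own level. The calculation gives a barrier of 6.3 kcal/mol in electronic energy above the separated molecules at B3LYP-D3(BJ)/def2-SVP in the gas phase. For the whole step I note a reaction energy of -39.6 kcal/mol in electronic energy between the separate, relaxed molecules of the two sides at B3LYP-D3(BJ)/def2-SVP in the gas phase.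

Now I change one thing, the basis set. The saddle point now stands at a barrier of 5.4 kcal/mol in electronic energy above the separated molecules at B3LYP-D3(BJ)/6-31G(d)//B3LYP-D3(BJ)/def2-SVP in the gas phase. The step as a whole comes to a reaction energy of -40.7 kcal/mol in electronic energy between the separate, relaxed molecules of the two sides at B3LYP-D3(BJ)/6-31G(d)//B3LYP-D3(BJ)/def2-SVP in the gas phase. Set against B3LYP-D3(BJ)/def2-SVP, B3LYP-D3(BJ)/6-31G(d)//B3LYP-D3(BJ)/def2-SVP moves the barrier, counted from the separated molecules, by 0.9 kcal/mol, which counts as about the same, both in electronic energy in the gas phase.

I stay with that basis set and take the next level. Here I write down a barrier of 9.5 kcal/mol in electronic energy above the separated molecules at B3LYP/6-31G(d)//B3LYP-D3(BJ)/def2-SVP in the gas phase. The two sides of the step stand at a reaction energy of -36.4 kcal/mol in electronic energy between the separate, relaxed molecules of the two sides at B3LYP/6-31G(d)//B3LYP-D3(BJ)/def2-SVP in the gas phase. Set against B3LYP-D3(BJ)/def2-SVP, B3LYP/6-31G(d)//B3LYP-D3(BJ)/def2-SVP raises the barrier, counted from the separated molecules, by 3.2 kcal/mol, both in electronic energy in the gas phase.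

One level remains, another functional with another basis set. On the same structures I find a barrier of 12.3 kcal/mol in electronic energy above the separated molecules at M06-2X/def2-TZVP//B3LYP-D3(BJ)/def2-SVP in the gas phase. For the step I note a reaction energy of -40.2 kcal/mol in electronic energy between the separate, relaxed molecules of the two sides at M06-2X/def2-TZVP//B3LYP-D3(BJ)/def2-SVP in the gas phase. Set against B3LYP-D3(BJ)/def2-SVP, M06-2X/def2-TZVP//B3LYP-D3(BJ)/def2-SVP raises the barrier, counted from the separated molecules, by 6.0 kcal/mol, both in electronic energy in the gas phase.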